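What happens to the atoms in this step, and how firmly can a barrier be stated for it?

Let us begin with the drawing, `C/[C:6]([O:2]N)=[C:5](\N)[C:7]#N>>C[C:6]#[C:5]N.N#[C:7][O:2]N`, and with what sits on the reacting atoms. C6 bears a methyl group and the oxygen O2, and O2 in turn carries an amino group. C5, at the other end of the carbon-carbon double bond, bears a second amino group and C7, the carbon of a cyano group.

What changes in this step is this: a carbon-oxygen bond forms, a carbon-carbon bond breaks, a carbon-oxygen bond breaks and a carbon-carbon double bond becomes a triple bond; the class of this step holds steps that start from one molecule, taken from a public data set and computed anew, that share one pattern of such changes with it. Membership goes by the changing bonds and by which of them share an atom, not by what else the molecule bears; the largest member has 10 non-hydrogen atoms.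

Now put the labels on those changes. The reactant is one open-chain molecule with a substituent at every position of its double bond, and it comes apart into two molecules. C6-O2 breaks, C5-C7 breaks, and the new bond O2-C7 forms. At the saddle point the reacting atoms form a ring of four atoms. In `C[C:6]#[C:5]N`, C6-C5 rises to a triple bond, and each of these carbons bears one substituent: the methyl group on C6, the amino group on C5. In `N#[C:7][O:2]N`, the cyano carbon C7 bears O2 where it once bore C5.

Counted from the minimum at the reactant end of the path: electronic energies, gas phase, geometries from B3LYP-D3(BJ)/def2-SVP throughout. Between B3LYP/def2-SVP and B3LYP-D3(BJ)/def2-SVP this step's barrier moves by +0.2 kcal/mol: from 77.9 kcal/mol to 78.1 kcal/mol. The 87 steps of its class computed alike show +0.1 kcal/mol in the median for that change, eight of ten between -0.6 kcal/mol and +0.7 kcal/mol: this step lies inside that span. A small median move, +0.1 kcal/mol: the allowance is what to mind; what carries over to a next step computed alike is the barrier at B3LYP/def2-SVP plus the class's median, with an allowance of 0.7 kcal/mol, as an estimate of the barrier at B3LYP-D3(BJ)/def2-SVP: eight of ten or more of the counted steps lay inside. Left as it stands, this step's 77.9 kcal/mol at B3LYP/def2-SVP lies 0.2 kcal/mol from its barrier at B3LYP-D3(BJ)/def2-SVP; once the median is added the distance is 0.1 kcal/mol (the sum: 78.0 kcal/mol): within the allowance. This step is itself among the 87 steps counted.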